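`CS[CH:9]=[C:2]=O.C1C[CH:7]=[CH:4]O1`

A methylthio group sits on C9, the ketene carbon bonded to the carbonyl carbon C2, and on the other partner a ring oxygen sits on C4, while a ring methylene sits on C7. The reaction as drawn is `CS[CH:9]=[C:2]=O.C1C[CH:7]=[CH:4]O1>>CS[C@@H:9]1[C:2](=O)[C@H:4]2OCC[C@@H:7]12`. The step drawn here, read from left to right, is a [2+2] cycloaddition of a ketene with an alkene to a cyclobutanone. The left side holds two molecules. One is methylthioketene, in which C9 also carries one hydrogen and is double-bonded to C2, and C2 is double-bonded to its oxygen. The other is dihydrofuran, a five-membered ring of one oxygen and four carbons, with a double bond between C4 and C7, each of which carries one hydrogen. The right side holds one molecule, a fused bicycle: a four-membered carbon ring of C9, C2, C4 and C7 shares the C4-C7 edge with a five-membered ring that contains the ring oxygen. Two bonds form, C9-C7 and C2-C4. C9-C2 drops to a single bond, and C4-C7 drops to a single bond. In the product C2 is a ketone carbon, and C9, C4 and C7 are stereocentres, each with its configuration drawn. The energies are electronic, in the gas phase; the geometries come from B3LYP-D3(BJ)/def2-SVP and stay the same at both levels; reaction energies are differences between the separate, relaxed molecules of the two sides. This step's reaction energy reads -24.9 kcal/mol at B3LYP-D3(BJ)/def2-SVP and -17.9 kcal/mol at B3LYP-D3(BJ)/def2-TZVP: the reaction energy shifts by +7.0 kcal/mol. Within the class, over 85 counted steps, the median shift is +6.3 kcal/mol, with eight of ten between +5.6 kcal/mol and +7.1 kcal/mol; this step, one of those counted, lies inside that span. Given a further step of the class, the class's rule gives that step's reaction energy at B3LYP-D3(BJ)/def2-TZVP as the one at B3LYP-D3(BJ)/def2-SVP plus 6.3 kcal/mol, give or take 0.8 kcal/mol (how far that span reaches from its median); the margin tells how well the one level can stand in for the other in this class, not how accurate either is. On this step: -24.9 kcal/mol plus 6.3 kcal/mol gives -18.6 kcal/mol, where B3LYP-D3(BJ)/def2-TZVP gives -17.9 kcal/mol, 0.7 kcal/mol away, inside the margin.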